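Exam question: in the step `Br[C:3](/[CH:4]=[CH:9]\[CH:5]=[CH2:1])=[CH:6]/[CH:8]=[CH2:2]>>Br[C:3]1=[CH:4]/[CH:9]=[CH:5]\[CH2:1][CH2:2]/[CH:8]=[CH:6]\1`, which bonds change, how far have they come at the transition state, and how high is the barrier?

The bond to be made is C1-C2, joining the two methylene ends of the chain. C1-C5, C9-C4, C3-C6 and C8-C2 drop to single bonds, and C5-C9, C4-C3 and C6-C8 rise to double bonds. No bond breaks. Read along the chain, the carbons run C1, C5, C9, C4, C3, C6, C8, C2, with double and single bonds alternating. Each of these atoms is a member of the ring in the product, a ring of eight carbon atoms. Bromine is bonded to C3, an inner atom of the chain, and remains there; C1 and C2 each carry two hydrogens and no other group.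

The step drawn here, read from left to right, is an 8 pi electrocyclic ring closure of an octatetraene. The barrier given below is counted from the reactant end of the computed path; that end is a coiled form of the chain that lies above the lowest conformer of the tetraene, so a height counted from that end is smaller than the overall barrier of the reaction.

How long is the new bond at the transition state? The calculation places a C1-C2 distance of 2.35 Å at the transition state, against a C1-C2 distance of 1.53 Å at the product end of the path.

How far has that bond come? Bond orders are Wiberg bond orders in the IAO basis and charges are IAO charges, at B3LYP-D3(BJ)/def2-SVP. In these terms the structure has a C1-C2 bond order of 0.29 at the transition state, and C1-C2 has made 28% of its change in bond order. The transition state is early.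

What has happened along the chain meanwhile? At its two ends the saddle point has a C1-C5 bond order of 1.56 at the transition state and a C8-C2 bond order of 1.55. The two inner double bonds of the drawing show a C9-C4 bond order of 1.50 and a C3-C6 bond order of 1.49. The drawn single bonds stand at a C5-C9 bond order of 1.33, a C4-C3 bond order of 1.32 and a C6-C8 bond order of 1.33.

Does electron density pass from one methylene end to the other as they meet? One end has -0.25 e on C1 at the reactant end of the path and -0.24 e on C1 at the transition state. The other has -0.26 e on C2 at the reactant end of the path and -0.25 e on C2 at the transition state.

How high is the climb to this structure, and where does the step end? What follows is free energy (low modes after Grimme, 1 atm) at ωB97M-V/def2-TZVP on geometries from B3LYP-D3(BJ)/def2-SVP in the gas phase, with each barrier counted from the minimum at the reactant end of the path, wherever nothing else is named. The calculation gives a barrier of 9.2 kcal/mol at ωB97M-V/def2-TZVP//B3LYP-D3(BJ)/def2-SVP in the gas phase, in free energy (low modes after Grimme, 1 atm), above the minimum at the reactant end of the path. The closure to the ring `BrC1=C/C=C\CC/C=C\1` comes with a -21.7 kcal/mol reaction energy at ωB97M-V/def2-TZVP//B3LYP-D3(BJ)/def2-SVP in the gas phase, in free energy (low modes after Grimme, 1 atm), between the minima at the two ends of the path.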